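`N#CC[C:4]#[N+:1][S-:3].N#CC[N:5]=[CH2:9]`

On both partners a cyanomethyl group sits right at a reacting atom, on C4 of one and on N5 of the other, as drawn in `N#CC[C:4]#[N+:1][S-:3].N#CC[N:5]=[CH2:9]>>N#CC[C:4]1=[N:1][S:3][N:5](CC#N)[CH2:9]1`. As drawn, from left to right, this step is a 1,3-dipolar cycloaddition of a nitrile sulfide to an imine. This way round is one of two ways in which these two partners could add; calculation alone does not settle which way such partners take in an experiment. The nitrile sulfide `N#CC[C:4]#[N+:1][S-:3]` has a three-atom unit at the end of its cyanomethyl group: C4 is triple-bonded to N1, N1 carries a formal plus charge, and the terminal sulfur S3 carries a formal minus charge. C4 bears no hydrogen. The imine `[CH2:9]=[N:5]CC#N` has a double bond between N5 and the methylene carbon C9, and C9 carries two hydrogens. The product side holds one molecule, `N#CC[C:4]1=[N:1][S:3][N:5](CC#N)[CH2:9]1`, drawn with no formal charges. It contains a five-membered ring of two carbons, two nitrogens and one sulfur. Two bonds are new: C4-C9 forms between the two carbons, and S3-N5 forms between the sulfur and the imine nitrogen. C9-N5 drops to a single bond. C4-N1 is drawn triple in the nitrile sulfide and double in the ring. N5 in the product has three single bonds, to S3, to C9 and to its cyanomethyl group.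

Each reaction energy is taken between the separate, relaxed molecules of the two sides; the energies are electronic, in the gas phase; both levels are run on one set of geometries, from B3LYP-D3(BJ)/def2-SVP. This step's reaction energy is -40.9 kcal/mol at M06-2X/def2-TZVP and -46.1 kcal/mol at ωB97M-V/def2-TZVP; that is a shift of -5.2 kcal/mol. For this class (69 counted steps), the median shift is -4.5 kcal/mol, with eight of ten between -5.3 kcal/mol and -3.7 kcal/mol; this step, not one of those counted, lies inside that span. For a further step in this class, take 4.5 kcal/mol off the value at M06-2X/def2-TZVP, and the result estimates its reaction energy at ωB97M-V/def2-TZVP, give or take 0.8 kcal/mol, that span's farthest reach from its median; such a margin covers the move from one level to the other and says nothing of the error left at the second. This step by the rule: -40.9 kcal/mol less 4.5 kcal/mol comes to -45.4 kcal/mol, against -46.1 kcal/mol at ωB97M-V/def2-TZVP; 0.7 kcal/mol apart, inside the margin.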